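We begin with the atoms that will react. In `COC(=O)[c:6]1c(=O)o[cH:3][cH:7][cH:5]1` C6 carries the ester group and stands next to the ring carbonyl carbon, while C3 carries a hydrogen and is bonded to the ring oxygen. In `c1csc([CH:4]=[CH2:9])c1` C4 carries the thiophene ring and C9 is the methylene end of the vinyl group. Across the board, the whole step is `COC(=O)[c:6]1c(=O)o[cH:3][cH:7][cH:5]1.c1csc([CH:4]=[CH2:9])c1>>COC(=O)[C@:6]12C(=O)O[C@H:3]([CH:7]=[CH:5]1)[C@@H:4](c1cccs1)[CH2:9]2`. The step drawn here, read from left to right, is a Diels-Alder reaction of a 2-pyrone with an alkene. Two bonds form, C6-C9 and C3-C4. C9-C4 drops to a single bond, C5-C7 rises to a double bond, and C6-C5 and C7-C3 drop to single bonds.

Before we turn to the path, let us hear the forecaster, who had only these structures to go on. The forecaster reasoned that the ester group and the ring carbonyl would both draw electron density from C6, but it was probably mistaken to single out that carbon, since these groups make C3 the electrophilic end of the diene. It reasoned that C9 would be the nucleophilic end of the alkene, since the thiophene ring would stabilise positive character on C4. The forecaster concluded that C6-C9 would change before C3-C4. It expected one continuous path in a single stage, with no zwitterion along the way. The forecaster argued that the pyrone would pay a cost on giving up its ring character, and that the match between the partners would bring the barrier back down. It judged that the transition state would be central.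

Now we walk the path itself. The bond orders are of Wiberg's kind, in the IAO basis. Barriers are counted from the complex of the two partners; unless something else is named they are given in electronic energy, in the gas phase, at B3LYP-D3(BJ)/def2-SVP.

How many stages does the path have? The blind forecast that the path would run in one stage holds: the path has a single stage.

Where does the transition state lie? The transition state comes at 51% of the stretch of the path in which the bonds change. We look at the atoms C6, C9, C3 and C4 there: 51% into the stretch of the path in which the bonds change, the electronic energy at B3LYP-D3(BJ)/def2-SVP in the gas phase stands at 25.9 kcal/mol above the complex of the two partners; C6-C9 is 2.14 Å long (bond order 0.43), C3-C4 is 2.21 Å long (0.37).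

How high is the climb? For that we have a barrier of 27.5 kcal/mol in electronic energy above the complex of the two partners at ωB97M-V/def2-TZVP//B3LYP-D3(BJ)/def2-SVP in the gas phase. Beside it stands a barrier of 25.9 kcal/mol in electronic energy above the complex of the two partners at B3LYP-D3(BJ)/def2-SVP in the gas phase. The blind forecast of 22.0 kcal/mol for the barrier in electronic energy above the complex of the two partners at B3LYP-D3(BJ)/def2-SVP in the gas phase was 3.9 kcal/mol too low.

As for the position of the saddle, the blind forecast that the transition state would be central holds: the two forming bonds have made 42% of their change in bond order at the transition state, on average: by that measure (under 40% early, over 60% late) it is central; where it lies on the way, in per cent of the stretch, is another measure.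

Do C6-C9 and C3-C4 change one after the other, or in the same stretch? The blind forecast that C6-C9 would change before C3-C4 along the path does not hold: along the path C6-C9 and C3-C4 change together. C6-C9 reaches half of its change at 54% of the stretch of the path in which the bonds change, and C3-C4 reaches half of its change at 58% of that stretch.

Back to C6-C9 and C3-C4 once more: 95% into the stretch of the path in which the bonds change, the electronic energy at B3LYP-D3(BJ)/def2-SVP in the gas phase stands at 1.4 kcal/mol below the complex of the two partners; C6-C9 is 1.70 Å long (bond order 0.88), C3-C4 is 1.71 Å long (0.87). The point at 95% of that stretch is not the path's end: its energy stands 9.9 kcal/mol above the minimum at the product end of the path. The calculation gives a -11.3 kcal/mol reaction energy in electronic energy between the minima at the two ends of the path at B3LYP-D3(BJ)/def2-SVP in the gas phase. This step's reaction energy is better taken from ωB97M-V/def2-TZVP, which on the same geometries gives -21.0 kcal/mol.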